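Look at the step as drawn, `Cl[Si:7]Cl.COc1ccc([SiH3:8])cc1>>COc1ccc([SiH2:8][SiH:7](Cl)Cl)cc1`, and name what changes: Si7-Si8 forms, Si7-H8 forms and Si8-H8 breaks. Si7 carries two chlorine atoms at the start and gains Si8 and H8 as new neighbours, while Si8 keeps its two other hydrogens and the benzene ring with the methoxy group. The step drawn here, read from left to right, is an insertion of a silylene into the Si-H bond of a hydrosilane.

Now, how high is the barrier? That short question hides others. From which starting point do you count? With which level of theory? In which medium? One saddle point has several correct numbers, so let us take them in turn.

You need a convention before any number, and here it is: unless something else is named, barriers are counted from the separated molecules and given in electronic energy, in the gas phase, at ωB97M-V/def2-TZVP//B3LYP-D3(BJ)/def2-SVP. On that footing, the calculation gives a barrier that comes to 15.2 kcal/mol in electronic energy above the separated molecules at ωB97M-V/def2-TZVP//B3LYP-D3(BJ)/def2-SVP in the gas phase.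

From where, though, does a count start? Two partners offer you two zeros: the separated molecules, and the complex that they form. How far apart do those zeros lie? Counted from the complex of the two partners the barrier in electronic energy at B3LYP-D3(BJ)/def2-SVP in the gas phase is 8.5 kcal/mol higher than counted from the separated molecules. The depth of the complex is no sharp number here: in a double-zeta basis close partners borrow each other's basis functions, and that lowers both the complex and the transition state by a few kcal/mol against the separated molecules. Now stay with the complex as your starting point. Counted that way, the same saddle point has a barrier that comes to 19.6 kcal/mol in electronic energy above the complex of the two partners at ωB97M-V/def2-TZVP//B3LYP-D3(BJ)/def2-SVP in the gas phase.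

Next, the level of theory. Freeze the structures and change only the method applied to them. What does each method give? One set of structures, the saddle point and the minima on both sides as optimised at B3LYP-D3(BJ)/def2-SVP, gives a barrier in electronic energy above the separated molecules in the gas phase of 14.4 kcal/mol at B3LYP-D3(BJ)/def2-SVP, 22.1 kcal/mol at B3LYP/6-31G(d), 14.1 kcal/mol at B3LYP-D3(BJ)/def2-TZVP, 14.9 kcal/mol at ωB97X-D/def2-SVP and 15.2 kcal/mol at ωB97M-V/def2-TZVP. Now set each one against the level that produced the geometry. Take the first comparison: going from B3LYP-D3(BJ)/def2-SVP to B3LYP/6-31G(d)//B3LYP-D3(BJ)/def2-SVP, in electronic energy in the gas phase, raises the barrier, counted from the separated molecules, by 7.7 kcal/mol. In the second, going from B3LYP-D3(BJ)/def2-SVP to B3LYP-D3(BJ)/def2-TZVP//B3LYP-D3(BJ)/def2-SVP, in electronic energy in the gas phase, moves the barrier, counted from the separated molecules, by 0.3 kcal/mol: the two values count as about the same. In the third, going from B3LYP-D3(BJ)/def2-SVP to ωB97X-D/def2-SVP//B3LYP-D3(BJ)/def2-SVP, in electronic energy in the gas phase, moves the barrier, counted from the separated molecules, by 0.5 kcal/mol: the two values count as about the same.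

What about the medium? Four continuum treatments are on hand. Start here: at B3LYP-D3(BJ)/def2-SVP, in electronic energy, a conductor-like polarizable continuum model of acetonitrile in place of the gas phase moves the barrier, counted from the separated molecules, by 0.3 kcal/mol: the two values count as about the same. Switch the model for that same solvent, and at B3LYP-D3(BJ)/def2-SVP, in electronic energy, the SMD (solvation model based on density) continuum model of acetonitrile in place of the gas phase moves the barrier, counted from the separated molecules, by 0.1 kcal/mol: the two values count as about the same. Now change the solvent: at B3LYP-D3(BJ)/def2-SVP, in electronic energy, a conductor-like polarizable continuum model of toluene in place of the gas phase moves the barrier, counted from the separated molecules, by 0.1 kcal/mol: the two values count as about the same. Finally, at B3LYP-D3(BJ)/def2-SVP, in electronic energy, the SMD (solvation model based on density) continuum model of toluene in place of the gas phase moves the barrier, counted from the separated molecules, by 0.4 kcal/mol: the two values count as about the same.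

Where does the step lead you? It ends at `COc1ccc([SiH2:8][SiH:7](Cl)Cl)cc1`, with H8 and Si8 both on Si7. The step has a reaction energy of -27.0 kcal/mol in electronic energy between the minima at the two ends of the path at B3LYP-D3(BJ)/def2-SVP in the gas phase. The step also has a reaction energy of -28.4 kcal/mol in electronic energy between the minima at the two ends of the path at ωB97M-V/def2-TZVP//B3LYP-D3(BJ)/def2-SVP in the gas phase.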